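`C[C:4](C)=[NH:5].C[C:9](C)=[CH2:7]`

Which of C4-C9, C7-N5, C9-C7 and C4-N5 have to be made, and which give up a double bond, in `C[C:4](C)=[NH:5].C[C:9](C)=[CH2:7]>>C[C:4]1(C)[NH:5][CH2:7][C:9]1(C)C`? The steps classed with this one are steps that start from two molecules, taken from a public data set and computed anew; they share one pattern of bonds with it: a carbon-carbon bond forms, a carbon-nitrogen bond forms, a carbon-carbon double bond becomes a single bond and a carbon-nitrogen double bond becomes a single bond. For the class it counts which bonds change and which of them share an atom, nothing else in the molecules; no member has more than 10 non-hydrogen atoms.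

What are the two molecules? One is the imine of acetone, `C[C:4](C)=[NH:5]`. Its C4 carries two methyl groups and a double bond to N5, and N5 carries one hydrogen. The other is isobutene, `[CH2:7]=[C:9](C)C`. Its C9 carries two methyl groups and a double bond to C7, a methylene end with two hydrogens. Each molecule brings four non-hydrogen atoms, and you find all eight in the product. Where do the new bonds go? C4-C9 forms between the two carbons that carry the methyl groups, and C7-N5 forms between the methylene end and the imine nitrogen. C9-C7 drops to a single bond, and C4-N5 drops to a single bond. At the saddle point the reacting atoms form a ring of four atoms. What is new in `C[C:9]1(C)[CH2:7][NH:5][C:4]1(C)C`? It is an azetidine, a saturated ring of four atoms. What does each reacting atom bear now? C4 bears two methyl groups, N5 and C9; C9 bears two methyl groups, C4 and C7; C7 is a ring methylene; N5 is a ring amine nitrogen with one hydrogen.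

Counted from the separated molecules: electronic energies, gas phase, geometries from B3LYP-D3(BJ)/def2-SVP throughout. Between B3LYP/def2-SVP and B3LYP-D3(BJ)/def2-SVP this step's barrier moves by -8.7 kcal/mol: from 78.4 kcal/mol to 69.7 kcal/mol. Among the 85 steps of its class computed alike the median move is -7.2 kcal/mol; between -8.4 kcal/mol and -5.9 kcal/mol lie eight of ten: this step lies under the lower end of that span. The barrier at B3LYP-D3(BJ)/def2-SVP of a next step computed alike is estimated by its barrier at B3LYP/def2-SVP with the class's median added, give or take 1.3 kcal/mol: eight of ten or more of the counted steps lay inside. Taken as it is, this step's barrier at B3LYP/def2-SVP misses the one at B3LYP-D3(BJ)/def2-SVP by 8.7 kcal/mol; once the median is added the distance is 1.5 kcal/mol (the sum: 71.2 kcal/mol): outside the allowance. This step is one of the 85 steps counted.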